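`O=C(C(F)(F)F)/[C:9](=[CH:8]/[CH:3]=[CH2:2])[CH:4]=[CH2:1]`

Student: What exactly changes when this trifluoroacetyl triene closes to a ring?

Tutor: Look at the groups as drawn. The open chain carries one substituent, a trifluoroacetyl group, bonded through its carbonyl carbon to C9. Here is the reaction: `O=C(C(F)(F)F)/[C:9](=[CH:8]/[CH:3]=[CH2:2])[CH:4]=[CH2:1]>>O=C(C(F)(F)F)[C:9]1=[CH:4][CH2:1][CH2:2][CH:3]=[CH:8]1`. The step drawn here, read from left to right, is a 6 pi electrocyclic ring closure.

Now walk along the reactant's carbon chain. You meet C1, C4, C9, C8, C3 and C2, in that sequence, and the chain has three double bonds: C4-C1, C8-C9 and C2-C3. C1 and C2 are its two ends, and each is a methylene end with two hydrogens and no substituent. C3, C4 and C8 each carry one hydrogen. C9 carries none: its three neighbours are C4, C8 and the carbonyl carbon. So the trifluoroacetyl group stands on an inner carbon of the chain, directly next to C4 and C8, two bonds from C1 and three bonds from C2.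

One new bond joins the two chain ends: C2-C1 forms. No bond breaks. The remaining changes are all changes of order. C4-C1 drops to a single bond, C2-C3 drops to a single bond, and C8-C9 drops to a single bond. C9-C4 rises to a double bond, and C3-C8 rises to a double bond. The carbonyl carbon, its oxygen and the three fluorine atoms take part in none of these changes.

The product has a new six-membered carbon ring with two methylene carbons side by side, and the trifluoroacetyl group is now a ring substituent on a doubly bonded carbon.

Gas phase, electronic energies, barriers from the reactant at its lowest located minimum; the geometries come from B3LYP-D3(BJ)/def2-SVP. +0.3 kcal/mol: by so much this step's barrier moves from M06-2X/def2-TZVP, 25.3 kcal/mol, to ωB97M-V/def2-TZVP, 25.6 kcal/mol. The class's own record, 171 steps computed alike: a median move of -0.4 kcal/mol, eight of ten from -1.0 kcal/mol to +0.2 kcal/mol: this step lies over the upper end of that span. Between M06-2X/def2-TZVP and ωB97M-V/def2-TZVP the class's median move is small, -0.4 kcal/mol: on a next step of this class computed alike it is the allowance that counts: 0.6 kcal/mol around the barrier at M06-2X/def2-TZVP with the median added, as in eight of ten or more of these steps. For this step the sum did not come within the allowance: 24.9 kcal/mol, 0.7 kcal/mol from its barrier at ωB97M-V/def2-TZVP; taken as it is, the barrier at M06-2X/def2-TZVP misses that at ωB97M-V/def2-TZVP by 0.3 kcal/mol; this step is one of the 171 steps counted.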